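`C[N+:9](=[CH2:3])[CH-:7]/[C:1](C)=[C:10](/C1CC1)[CH3:5]`

Two carbon ends frame this molecule. C3 is a methylene end, doubly bonded to N9, and N9 carries a formal positive charge and a methyl group. The neighbouring C7 bears one hydrogen and a formal negative charge. It is joined to C1, which carries a methyl group of its own and a double bond to C10. C10 in turn holds a cyclopropyl ring and the methyl carbon C5, whose hydrogen H5 is the atom that travels. The step as drawn is `C[N+:9](=[CH2:3])[CH-:7]/[C:1](C)=[C:10](/C1CC1)[CH3:5]>>C[N:9]([CH3:3])/[CH:7]=[C:1](/C)[C:10](C1CC1)=[CH2:5]`. As drawn, from left to right, this step is a [1,6] shift of hydrogen from a methyl group, cis to the dipole on the far carbon of the vinyl group, to the methylene end of a vinyl azomethine ylide, giving an N-methyl-1-aminodiene. Reading the two sides against each other, H5-C3 forms and H5-C5 breaks. C5-C10 rises to a double bond and C1-C7 rises to a double bond, while C10-C1 drops to a single bond and N9-C3 drops to a single bond. The product carries no formal charge: C3 ends as a further methyl group on N9, and C7, C1, C10 and C5 make up its diene.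

How high does the saddle point between these two structures stand? From which point on the path is that height counted? And how far does the number move at other levels of theory, or with a solvent model in place? A number for the barrier needs a stated convention. The setting, unless another is named: electronic energy, ωB97M-V/def2-TZVP//B3LYP-D3(BJ)/def2-SVP, the gas phase, with a barrier measured from the reactant at its lowest located minimum. The hydrogen transfer has to clear a 6.8 kcal/mol barrier in electronic energy above the reactant at its lowest located minimum at ωB97M-V/def2-TZVP//B3LYP-D3(BJ)/def2-SVP in the gas phase.

This step has one reactant, so the count involves no pair of separated partners. The reactant end of the path is a minimum in its own right, and it offers a starting point of its own. From that end, the same saddle point comes out as a 6.8 kcal/mol barrier in electronic energy above the minimum at the reactant end of the path at ωB97M-V/def2-TZVP//B3LYP-D3(BJ)/def2-SVP in the gas phase.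

The functional and the basis set are the next choice. The geometries stay as they are while the energies are evaluated anew. Level after level on the same structures (the saddle point and the minima on both sides, from B3LYP-D3(BJ)/def2-SVP), the barrier in electronic energy above the reactant at its lowest located minimum in the gas phase reads 3.6 kcal/mol at B3LYP-D3(BJ)/def2-SVP, 5.8 kcal/mol at B3LYP-D3(BJ)/def2-TZVP, 2.1 kcal/mol at PBE0-D3(BJ)/def2-SVP, 3.7 kcal/mol at ωB97X-D/def2-SVP and 6.8 kcal/mol at ωB97M-V/def2-TZVP. Each of the other levels can also be set against the level of the geometries. One comparison keeps the functional: with B3LYP-D3(BJ)/def2-SVP as the reference, B3LYP-D3(BJ)/def2-TZVP//B3LYP-D3(BJ)/def2-SVP gives a barrier, counted from the reactant at its lowest located minimum, that is 2.2 kcal/mol higher, in electronic energy in the gas phase. Another keeps the basis set: with B3LYP-D3(BJ)/def2-SVP as the reference, PBE0-D3(BJ)/def2-SVP//B3LYP-D3(BJ)/def2-SVP gives a barrier, counted from the reactant at its lowest located minimum, that is 1.5 kcal/mol lower, in electronic energy in the gas phase. A third also keeps the basis set: with B3LYP-D3(BJ)/def2-SVP as the reference, ωB97X-D/def2-SVP//B3LYP-D3(BJ)/def2-SVP moves the barrier, counted from the reactant at its lowest located minimum, by no more than 0.1 kcal/mol, in electronic energy in the gas phase: the two values count as about the same.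

The medium comes last. One solvent enters through two continuum models. At B3LYP-D3(BJ)/def2-SVP, in electronic energy, a conductor-like polarizable continuum model of acetonitrile in place of the gas phase moves the barrier, counted from the reactant at its lowest located minimum, by 0.4 kcal/mol: the two values count as about the same. At B3LYP-D3(BJ)/def2-SVP, in electronic energy, the SMD (solvation model based on density) continuum model of acetonitrile in place of the gas phase moves the barrier, counted from the reactant at its lowest located minimum, by 0.4 kcal/mol: the two values count as about the same. A second solvent enters the same way. At B3LYP-D3(BJ)/def2-SVP, in electronic energy, a conductor-like polarizable continuum model of toluene in place of the gas phase moves the barrier, counted from the reactant at its lowest located minimum, by 0.2 kcal/mol: the two values count as about the same. At B3LYP-D3(BJ)/def2-SVP, in electronic energy, the SMD (solvation model based on density) continuum model of toluene in place of the gas phase moves the barrier, counted from the reactant at its lowest located minimum, by 0.1 kcal/mol: the two values count as about the same.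

The path ends at the product `C=C(/C(C)=C\N(C)C)C1CC1`. The step has a -22.1 kcal/mol reaction energy in electronic energy between the minima at the two ends of the path at B3LYP-D3(BJ)/def2-SVP in the gas phase. It closes with a -25.5 kcal/mol reaction energy in electronic energy between the minima at the two ends of the path at ωB97M-V/def2-TZVP//B3LYP-D3(BJ)/def2-SVP in the gas phase.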